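`O=C1CC[N+:5](=[CH2:6])[N-:2]1.C[C:8](CO)=[CH2:1]`

Reading outward from the reacting atoms, a carbonyl group sits next to N2, the methylene carbon C6 hangs on N5, and C8 carries a methyl group and a hydroxymethyl group: `O=C1CC[N+:5](=[CH2:6])[N-:2]1.C[C:8](CO)=[CH2:1]>>C[C@@:8]1(CO)[CH2:6][N:5]2CCC(=O)[N:2]2[CH2:1]1`. The step drawn here, read from left to right, is a 1,3-dipolar cycloaddition of an azomethine imine to an alkene. The dipole, `[CH2:6]=[N+:5]1CCC(=O)[N-:2]1`, is a five-membered ring made up of the two nitrogens, a carbonyl carbon and two methylene groups. N5 bears the positive charge and a double bond out of the ring to C6. N2 bears the negative charge and is bonded to N5 and to the carbonyl carbon. The alkene, `[CH2:1]=[C:8](C)CO`, has the unsubstituted methylene C1 at one end and the substituted carbon C8 at the other. C6-C8 forms between the outer carbon of the dipole and the substituted alkene carbon, and N2-C1 forms between the negative nitrogen and the methylene end. C6-N5 drops to a single bond, and C8-C1 drops to a single bond. The product, `C[C@@:8]1(CO)[CH2:6][N:5]2CCC(=O)[N:2]2[CH2:1]1`, has a new five-membered ring of N5, C6, C8, C1 and N2, fused to the original ring at the two nitrogens, and C8 is now a quaternary carbon. Gas phase, electronic energies, barriers from the separated molecules; the geometries come from B3LYP-D3(BJ)/def2-SVP. This step's barrier reads 13.8 kcal/mol at M06-2X/def2-TZVP and 12.5 kcal/mol at ωB97M-V/def2-TZVP, a move by -1.3 kcal/mol. The moves of 339 steps computed alike in its class have the median -0.7 kcal/mol; eight of ten are found in the span from -1.2 kcal/mol to -0.1 kcal/mol: this step lies under the lower end of that span. To estimate the barrier at ωB97M-V/def2-TZVP of a next step computed alike, take its barrier at M06-2X/def2-TZVP, add the median of the class and keep 0.6 kcal/mol as allowance; eight of ten or more of the counted steps lay inside. Before anything is added, this step's two barriers stand 1.3 kcal/mol apart; counting the median in, the sum is 13.1 kcal/mol, the distance 0.6 kcal/mol: within the allowance; the allowance is the greater distance from the median to an end of the span, so a step past the end nearer the median may still lie within it. This step belongs to the 339 steps counted.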